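`O=c1o[cH:9][cH:4][cH:8][c:2]1Cl.c1ccc([C:6]#[CH:3])nc1>>O=C1O[C@H:9]2[CH:4]=[CH:8][C@:2]1(Cl)[C:6](c1ccccn1)=[CH:3]2`

`O=c1o[cH:9][cH:4][cH:8][c:2]1Cl.[CH:6]#[CH:3]>>O=C1O[C@@H:9]2[CH:4]=[CH:8][C@@:2]1(Cl)[CH:6]=[CH:3]2`

The pair shown is made of two reactions of a single class: from left to right as drawn, a Diels-Alder reaction of a 2-pyrone with an alkyne each time.

The 2-pyridyl member and the hydrogen member start from one and the same ring: a six-membered lactone made of the ring oxygen, the carbonyl carbon and the four carbons C2, C8, C4 and C9. C2 carries the chlorine and stands next to the carbonyl carbon, and C9 stands next to the ring oxygen. Each left-hand side also holds a second molecule, an alkyne with the triple bond C6-C3 and a hydrogen on C3. Each right-hand side is a single bridged molecule, with C2 and C9 as its two bridgehead carbons. Three bridges link them: the lactone unit, the pair C8 and C4, and the pair C6 and C3. For both members, two bonds form, C2-C6 and C9-C3, and no link between two atoms is gone. C2-C8 drops to a single bond, as does C4-C9, while C8-C4 rises to a double bond. C6-C3 drops from a triple to a double bond. The one group that is changed sits on C6. In the 2-pyridyl member, C6 carries a pyridine ring, joined through the ring carbon next to the ring nitrogen; in the hydrogen member, C6 carries a hydrogen. On the left-hand side that group stands on one end of the triple bond. On the right-hand side it stands on one end of the C6-C3 double bond, on an atom now joined to C2, the carbon with the chlorine.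

Gas phase and electronic energy are common to the four reaction energies; reactants and products keep the structures optimised at B3LYP-D3(BJ)/def2-SVP, at whichever level their energy is computed; lower means further towards the negative; at 1.0 kcal/mol or less apart, two reaction energies are too close to call; for both members the reaction energy is taken between the separate, relaxed molecules of the two sides, right-hand side less left-hand side.

At M06-2X/def2-TZVP the 2-pyridyl member shows a reaction energy of -32.7 kcal/mol, the hydrogen member one of -34.7 kcal/mol; the two differ by 2.0 kcal/mol, with the hydrogen member the lower.

The 2-pyridyl member has a reaction energy of -38.2 kcal/mol at ωB97M-V/def2-TZVP, the hydrogen member one of -39.1 kcal/mol: a difference of 0.9 kcal/mol, too close to call.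

Run the hydrogen member's reaction forwards and the 2-pyridyl member's backwards, on paper: the energy of that exchange is the hydrogen member's reaction energy less the 2-pyridyl member's.

The shifts from M06-2X/def2-TZVP to ωB97M-V/def2-TZVP are -5.5 kcal/mol (the 2-pyridyl member) and -4.4 kcal/mol (the hydrogen member); the difference reads -2.0 kcal/mol at M06-2X/def2-TZVP and -0.9 kcal/mol at ωB97M-V/def2-TZVP and so changes by 1.1 kcal/mol.

From 315 reactions of this class 533 pairs were formed and counted: 0.5 kcal/mol is the median size of a difference's change, 4.8 kcal/mol that of a reaction energy's shift; in eight pairs out of ten the change is 0.8 kcal/mol or less; a lower member is named at M06-2X/def2-TZVP in 421 pairs; at ωB97M-V/def2-TZVP that member stays lower in 389, gives way in none, and the call is too close in 32; that count includes this pair.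

If a further pair from the class is to be judged, the difference at M06-2X/def2-TZVP serves as the estimate at ωB97M-V/def2-TZVP, to within 0.8 kcal/mol eight times out of ten; in 389 of the 421 ranked pairs the lower member stays the same; for a single reaction energy the median shift is 4.8 kcal/mol, two times the difference's 0.5 kcal/mol or more; whether either level is right in itself, these counts do not say.

Held against that rule, this pair's difference changes by 1.1 kcal/mol, outside the rule's 0.8 kcal/mol; the hydrogen member lies lower at M06-2X/def2-TZVP, while at ωB97M-V/def2-TZVP no lower member can be named.

How often such an estimate holds was counted on some computed cases of the class; for further cases it may hold less often.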